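Bonds to make and break in `C[N:1]1[C:2](=[O:7])[C:6](=O)[C:8](Cl)=[C:4]1c1ccccc1F>>C/[N:1]=[C:4](\c1ccccc1F)[C:8](Cl)=[C:6]=O.[C-:2]#[O+:7]`: nothing forms, and N1-C2 and C2-C6 break. The reactant is a five-membered ring of one nitrogen and four carbons, with two carbonyl groups on neighbouring ring carbons. Labels, for my own later use: N1 carries a methyl group and is joined to C2 and C4; C2 is the carbonyl carbon with O7 and is joined to C6, the other carbonyl carbon; C6 is joined to C8, which carries chlorine; C8 has the ring double bond to C4; and C4 carries a phenyl ring with fluorine ortho to the point of attachment. C2 comes out of the ring with O7 and leaves as carbon monoxide, bearing O7 alone, and C2-O7 rises to a triple bond. The remaining atoms open into a chain. N1-C4 rises to a double bond, and N1 now bears the methyl group and C4 alone. C8-C4 drops to a single bond. C6-C8 rises to a double bond, and C6 now has two double bonds, one to C8 and one to its oxygen.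

This reaction's class has a card (the numbers of one class's reactions, counted together), which rests on 37 reactions of our own computing; each is, as drawn, a loss of carbon monoxide from a pyrrole-2,3-dione to an imidoylketene; all of them start from a 1-methylpyrrole-2,3-dione with an aryl or hetaryl group at position 5 and hydrogen, a methyl group or chlorine at position 4. The level is ωB97M-V/def2-TZVP//B3LYP-D3(BJ)/def2-SVP in the gas phase, the energies are electronic, and a barrier counts from the minimum at the reactant end of the path. Half of the card's barriers lie under 47.3 kcal/mol, half over it; the middle eight tenths reach from 43.7 kcal/mol to 47.9 kcal/mol. For a member left out, the estimate by the others' median lies 0.9 kcal/mol from its calculated barrier on the mean; it comes within two kcal/mol for 86% of the members. Without this reaction in the count the card's median, its estimate, is 47.3 kcal/mol. The calculation on this reaction itself puts the barrier at 47.4 kcal/mol. Of the card's barriers eight in ten fill a range, and this one lies inside it. The estimate stands 0.1 kcal/mol too low, which is smaller than the 0.9 kcal/mol that the card errs by on the mean. At the saddle point, the card has N1-C2 between 2.08 Å and 2.16 Å in eight of ten reactions and estimates 2.11 Å; calculated: 2.16 Å; the card has C2-C6 between 2.27 Å and 2.31 Å in eight of ten reactions and estimates 2.29 Å; calculated: 2.31 Å.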